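`OC(O)[C:5](O)([OH:2])[CH3:6]`

Notes on this one. Four atoms make up the ring in which the bonds change: C5, O2, H2 and C6. The step as drawn is `OC(O)[C:5](O)([OH:2])[CH3:6]>>OC(O)[C:5](O)=[O:2].[CH4:6]`. The reactant is `[CH3:6][C:5](O)([OH:2])C(O)O`, and it is worth reading atom by atom. C5 holds four things: the methyl carbon C6, the oxygen O2 with its hydrogen H2, a second hydroxyl group, and the neighbouring carbon with its two hydroxyl groups.

On the right stand two molecules, `[O:2]=[C:5](O)C(O)O` and `[CH4:6]`. In the first, C5 is a carbonyl carbon double-bonded to O2, and it keeps its other hydroxyl group and the neighbouring carbon. The second is C6 with H2 added to its three hydrogens. Reading across the arrow: C6-H2 is a new bond, O2-H2 breaks, C5-C6 breaks, and C5-O2 rises to a double bond. That makes one bond forming, two breaking and one changing its order. H2 travels from O2 to C6, and C6 leaves C5. The other hydroxyl group on C5 and the two on the neighbouring carbon stay as they are in the drawing.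

For these notes, unless something else is named, an energy here is an electronic energy at B3LYP-D3(BJ)/def2-SVP in the gas phase, and a barrier is counted from the minimum at the reactant end of the path. Also, the bond orders are of Wiberg's kind, in the IAO basis and the charges are IAO charges.

Now the path, starting from the reactant end. Where does the transition state lie? The transition state comes at 42% of the stretch of the path in which the bonds change. At the saddle point, keep an eye on H2 with its two partners, O2 and C6, and on C5-C6: 42% into the stretch of the path in which the bonds change, the electronic energy at B3LYP-D3(BJ)/def2-SVP in the gas phase stands at 76.9 kcal/mol above the minimum at the reactant end of the path; C6-H2 is 1.39 Å long (bond order 0.31), O2-H2 is 1.29 Å long (0.29), C5-C6 is 1.99 Å long (0.43).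

What does the barrier come to for this step? The calculation gives a barrier in electronic energy above the minimum at the reactant end of the path at B3LYP-D3(BJ)/def2-SVP in the gas phase that comes to 76.9 kcal/mol. Right beside it stands a barrier in electronic energy above the minimum at the reactant end of the path at ωB97M-V/def2-TZVP//B3LYP-D3(BJ)/def2-SVP in the gas phase that comes to 79.4 kcal/mol.

How far have C6-H2, O2-H2 and C5-C6 got at the transition state, taken as a set? The three forming and breaking bonds have made 51% of their change in bond order at the transition state, on average: by that measure (under 40% early, over 60% late) it is central; where it lies on the way, in per cent of the stretch, is another measure. Along the path the bonds change in one stage.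

The next place to look is C6-H2, with O2-H2 and C5-C6 beside it: 99% into the stretch of the path in which the bonds change, the electronic energy at B3LYP-D3(BJ)/def2-SVP in the gas phase stands at 27.7 kcal/mol above the minimum at the reactant end of the path; C6-H2 is 1.08 Å long (bond order 0.88), O2-H2 is 1.76 Å long (0.02), C5-C6 is 2.31 Å long (0.04). The point at 99% of that stretch is not the path's end: its energy stands 32.8 kcal/mol above the minimum at the product end of the path. The step carries a reaction energy in electronic energy between the minima at the two ends of the path at B3LYP-D3(BJ)/def2-SVP in the gas phase that comes to -5.1 kcal/mol.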